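Question: for `c1(Oc2cccc(c2)C(F)(F)F)cn[c:5]([O-:2])nc1.[Br:3][CH2:8]C=C>>[CH2:8]([O:2][c:5]1ncc(Oc2cc(C(F)(F)F)ccc2)cn1)C=C.[Br-:3]`, how large is the barrier, and how long are O2-C8 and C8-Br3 in the transition structure?

The forecaster could see the structures and the bonds that change; it could see no computed number. In the drawing, the substrate carries its negative charge on O2, which is bonded to C5 of a ring, and the allyl bromide carries Br3 on the methylene carbon C8. O2-C8 forms and C8-Br3 breaks. As drawn, the step is a substitution of halide by an aryloxide.

The forecaster pictured one substitution step, with O2 attacking C8 from the back and bromide leaving opposite. The forecaster reasoned that O2 would be a weak nucleophile because its charge would spread onto the ring nitrogens and toward the aryloxy group. That weakness should raise the barrier. Against it, the forecaster expected help from the vinyl group next to C8 and from bromide as an excellent leaving group. The forecaster concluded that these effects would roughly offset each other, and it inferred its barrier from that balance. The forecaster expected a moderately exothermic step, and it reasoned that the transition state would be somewhat early to central. It reasoned that C8-Br3 would be stretched there and that O2-C8 would remain long beyond its final length.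

Both energies and geometries were taken from OrbMol v2, a neural network potential. Counting starts at the complex of the two partners, in gas-phase free energy (298 K, 1 atm, low modes after Grimme), unless noted.

For the step as drawn, the computation returns a barrier of 13.4 kcal/mol. The blind guess of 13.0 kcal/mol for the barrier turned out 0.4 kcal/mol too low. A single starting conformer stands behind the barrier.

Now the structure of the saddle point. Bond orders (Wiberg) and charges are those of GFN2-xTB. The ring bond at the oxygen appears as O2-C5 with a bond order of 1.46 at the transition state. The substrate has given up charge at the saddle point, and the allyl bromide has taken up charge at the saddle point.

The bond that breaks is the next question. The computed structures show C8-Br3 measuring 1.98 Å at the path's reactant end and a C8-Br3 distance of 2.47 Å at the saddle point. The forecast of 2.33 Å for C8-Br3 came out 0.14 Å too short. In terms of bonding, the saddle point has C8-Br3 with a bond order of 0.50.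

The bond that forms remains. Its bonding appears as O2-C8 with a bond order of 0.26. The optimised structures give O2-C8 measuring 1.46 Å at the path's end and an O2-C8 distance of 2.07 Å at the saddle point. The guess of 2.00 Å for O2-C8 lay 0.07 Å too short. The potential was trained to match ωB97M-V with def2-TZVPD.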